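`C[N-:9][N+:4]#[C:7]C(F)(F)F.C[C:6]#[CH:8]>>C[n:9]1[n:4][c:7](C(F)(F)F)[c:6](C)[cH:8]1`

`CC[C:7]#[N+:4][N-:9]C.C[C:6]#[CH:8]>>CC[c:7]1[n:4][n:9](C)[cH:8][c:6]1C`

Taken from left to right as drawn, the one reaction is a 1,3-dipolar cycloaddition of a nitrile imine to an alkyne and so is the other.

In the trifluoromethyl member and the ethyl member alike, the left-hand side holds two separate molecules: the same alkyne, propyne, whose triple bond joins C6 and C8 and whose methyl group stands on C6, and a nitrile imine whose atoms N9, N4 and C7 form an open chain, with a methyl group and a negative formal charge on N9, a positive formal charge on N4 and a triple bond between N4 and C7. The right-hand side of each holds one molecule, with a five-membered ring of N9, N4, C7, C6 and C8. Two bonds are new there, the same two in both members: C7-C6 forms and N9-C8 forms, and these close the ring. The triple bonds C7-N4 and C6-C8 are gone, each atom pair staying bonded within the ring, and the formal charges on N4 and N9 are gone as well. The one group that is changed stands on C7: the trifluoromethyl group in the trifluoromethyl member, the ethyl group in the ethyl member. On both sides of each reaction it is bonded directly to C7, an atom whose bonds change, and on the right-hand side C7 is the ring carbon between N4 and C6.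

A reaction energy is, for both members, the difference between the separate, relaxed molecules of the two sides, left-hand side subtracted from right-hand side; two reaction energies within 1.0 kcal/mol of each other are too close to call; otherwise the more negative one is named as the lower; the four reaction energies are electronic energies, computed for the gas phase; the same structures, those optimised at B3LYP-D3(BJ)/def2-SVP, are used at both levels.

The reaction energies at B3LYP-D3(BJ)/def2-SVP are -115.2 kcal/mol (the trifluoromethyl member) and -109.2 kcal/mol (the ethyl member); the difference comes to 6.0 kcal/mol, and the lower value belongs to the trifluoromethyl member.

At ωB97M-V/def2-TZVP the trifluoromethyl member shows a reaction energy of -116.1 kcal/mol, the ethyl member one of -110.6 kcal/mol; the two differ by 5.5 kcal/mol, with the trifluoromethyl member the lower.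

The difference, the ethyl member's reaction energy less the trifluoromethyl member's, is what a formal exchange would cost or give: the ethyl member's reaction forwards together with the trifluoromethyl member's backwards.

As the level changes, the trifluoromethyl member's reaction energy shifts by -0.9 kcal/mol, the ethyl member's by -1.4 kcal/mol; that takes the difference from +6.0 kcal/mol to +5.5 kcal/mol: a change of 0.5 kcal/mol.

For this class the count runs over 114 pairs, which draw on 136 reactions: the median shift of a reaction energy is 2.5 kcal/mol in size, the median change of a difference 0.4 kcal/mol; eight in ten differences change by 1.1 kcal/mol or less; of 87 pairs with a lower member at B3LYP-D3(BJ)/def2-SVP, that member is still the lower at ωB97M-V/def2-TZVP in 83, the other one in none, and the call is too close in 4; this pair was itself counted.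

Given a further pair from this class, the difference at B3LYP-D3(BJ)/def2-SVP serves as the estimate at ωB97M-V/def2-TZVP, to within 1.1 kcal/mol eight times out of ten; of the 87 ranked pairs the ranking survives in 83; the 0.4 kcal/mol of a difference compares with 2.5 kcal/mol for a reaction energy on its own: at least double; what is measured is the change of level, not the error of either level.

This pair: a change of 0.5 kcal/mol in the difference, within the 1.1 kcal/mol that covers eight pairs in ten; the ranking is the same both times: the trifluoromethyl member lies lower at B3LYP-D3(BJ)/def2-SVP and at ωB97M-V/def2-TZVP.

How often such an estimate holds was counted on some computed cases of the class; for further cases it may hold less often.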